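`C/[N:7]=[C:3](C(F)F)/[CH:2]=[CH:9]\[O:1][Si:8](C)(C)C`

Start with the bonds you have to make and break: N7-Si8 forms and O1-Si8 breaks in the reaction as drawn, `C/[N:7]=[C:3](C(F)F)/[CH:2]=[CH:9]\[O:1][Si:8](C)(C)C>>C[N:7](/[C:3](C(F)F)=[CH:2]\[CH:9]=[O:1])[Si:8](C)(C)C`. The step drawn here, read from left to right, is a 1,5-shift of a silyl group from oxygen to nitrogen. What do you have on the left? An open chain, an imine joined to a silyl enol ether. N7 carries a methyl group and is double-bonded to C3. C3 bears a difluoromethyl group and is linked to C2. C2 and C9 carry one hydrogen each and share a double bond, and C9 is singly bonded to O1. Si8, with its three methyl groups, is bonded to O1. And on the right? An enamine with an aldehyde at its far end: C9 is now the aldehyde carbon, and N7 has three single bonds, to its methyl group, to C3 and to Si8. What becomes of the chain between the two ends? C3-C2 rises to a double bond and C9-O1 rises to a double bond, while N7-C3 drops to a single bond and C2-C9 drops to a single bond. Neither molecule carries a formal charge. A reaction energy is the difference between the reactant and the product, each at its lowest located minimum; electronic energies in the gas phase are used throughout; both levels are run on one set of geometries, from B3LYP-D3(BJ)/def2-SVP. This step's reaction energy reads 3.4 kcal/mol at M06-2X/def2-TZVP and 3.1 kcal/mol at ωB97M-V/def2-TZVP; the shift is -0.3 kcal/mol. Within the class, over 66 counted steps, the median shift is -1.4 kcal/mol, with eight of ten between -2.1 kcal/mol and -0.7 kcal/mol; this step is among those counted and lies over that span. For a further step of this class, take 1.4 kcal/mol off its reaction energy at M06-2X/def2-TZVP to estimate the one at ωB97M-V/def2-TZVP, usually to within 0.7 kcal/mol (how far the span above reaches from its median); such a margin covers the move from one level to the other and says nothing of the error left at the second. This step by the rule: 3.4 kcal/mol less 1.4 kcal/mol comes to 2.0 kcal/mol; the value computed at ωB97M-V/def2-TZVP is 3.1 kcal/mol, a gap of 1.1 kcal/mol, outside the margin.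

How often such an estimate holds was counted on some computed cases of the class; for further cases it may hold less often.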